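`C[C:6]1(C)C[C:4](N)=[N:2][C:7]1=O`

Bonds to account for: C6-C4 has to be made and C6-C7 has to be broken, in the step drawn as `C[C:6]1(C)C[C:4](N)=[N:2][C:7]1=O>>C[C:6]1(C)C[C@@:4]1(N)[N:2]=[C:7]=O`. By its class are meant the steps of two public data sets, computed anew, that share its pattern of bonds formed, broken and changed in order between the same elements.

The reactant is a single five-membered ring. All four labelled atoms sit in it. Going round: C6, the methylene carbon, C4, N2, C7, and back to C6. C6 is a quaternary carbon with two methyl groups, and its ring neighbours are the methylene carbon and C7. C4 bears the amino group and is double-bonded to N2. N2 carries no hydrogen and has C4 and C7 as its two neighbours. C7 is a carbonyl carbon with its oxygen outside the ring, singly bonded to both N2 and C6. The methylene carbon lies between C6 and C4. It stands on no list of changing bonds, and the same goes for the two methyl groups, the amino group and the carbonyl oxygen.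

One molecule goes to one molecule, with no atom gained or lost. C6-C7 breaks and C6-C4 forms, so C6 changes its partner from C7 to C4. In the same step, C7-N2 rises to a double bond and C4-N2 drops to a single bond. At the saddle point, C6, C4, N2 and C7 form a ring of four atoms.

New in the product is a three-membered carbon ring made of C6, C4 and the methylene carbon. C4 now bears the amino group and N2, and N2, C7 and the oxygen make up an isocyanate group. C4 is drawn with a defined configuration.

Barriers from the minimum at the reactant end of the path, in electronic energy, in the gas phase, on geometries optimised at B3LYP-D3(BJ)/def2-SVP. 71.1 kcal/mol at B3LYP/def2-SVP, 70.9 kcal/mol at B3LYP-D3(BJ)/def2-SVP: this step's barrier moves by -0.2 kcal/mol between the two. Eight of ten of the 135 steps of its class computed alike show a move between -1.4 kcal/mol and +0.3 kcal/mol, with a median of -0.6 kcal/mol: this step lies inside that span. The barrier at B3LYP/def2-SVP with the class's median added came within 0.9 kcal/mol of the barrier at B3LYP-D3(BJ)/def2-SVP in eight of ten or more of these steps: allow for as much on a next step of the class. For this step the sum is 70.5 kcal/mol and the barrier at B3LYP-D3(BJ)/def2-SVP 70.9 kcal/mol: 0.4 kcal/mol apart, within the allowance; without the median added the miss is 0.2 kcal/mol; this step is one of the 135 steps counted.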